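The problem as it is set: a secondary amine and ethanol are taken to ethane and an amine oxide, `CC[NH:7]C.C[CH2:2][OH:9]>>C[CH3:2].CC[N@@H+:7](C)[O-:9]`. How high is the barrier, and what are the lengths of the four changing bonds at the transition state?

The energies are electronic energies at B3LYP-D3/TZVP in the gas phase, each side as the set optimised it, each molecule on its own: the energies and the saddle point come from the RGD1 data set, which assigned the saddle point to this reaction with a trained classifier and reports no path followed from it at a DFT level. Ours are the bond orders (Wiberg, IAO basis) and the IAO charges, at B3LYP-D3(BJ)/def2-SVP on the set's geometries.

Which bonds change? In the reactants O9 is bonded to C2 and to H9, and N7 bears a hydrogen, an ethyl group and a methyl group. In the products the former H9 sits on C2, and O9 sits on N7 with a formal negative charge beside a formal positive charge on nitrogen. So O9-N7 forms and C2-H9 forms, while O9-H9 breaks and C2-O9 breaks.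

What would one expect from the structures alone? The forecaster reasoned that two strong bonds are given up for a carbon-hydrogen bond and a weak nitrogen-oxygen bond, so that the products should lie above the reactants. It reasoned that the separated charges of the amine oxide would find no stabilisation from any surroundings. The forecaster pictured H9 held between oxygen and carbon while the nitrogen lone pair meets oxygen from the other side, and it thought that this would give poor overlap. The forecaster concluded that the barrier should be very high, that the carbon-oxygen bond should be largely broken at the transition state, and that the oxygen-hydrogen bond should be partly broken there.

How do the two sides compare in energy? The calculation gives a reaction energy of 40.8 kcal/mol.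

How high is the saddle point? The computed result is a barrier of 83.0 kcal/mol above the separate reactants. For the back reaction there is a reverse barrier above the separate products that comes to 42.3 kcal/mol. The blind forecast of 75.0 kcal/mol for the barrier came out 8.0 kcal/mol too low.

What does the saddle point look like? The optimised structure has lengths of 1.99 Å for O9-N7 and 1.31 Å for C2-H9 and 1.13 Å for O9-H9 and 2.12 Å for C2-O9 at the transition state. On the bond from oxygen to hydrogen: the forecast of 1.30 Å for O9-H9 came out 0.17 Å too long. For the bond between carbon and oxygen, the forecast of 2.05 Å for C2-O9 came out 0.07 Å too short, which counts as a hit.

How far has each bond changed there? In bond order, C2-O9 has made 56% of its change in bond order, and O9-H9 has made 41% of its change in bond order. Of the two forming bonds, C2-H9 has made 40% of its change in bond order, and O9-N7 has made 32% of its change in bond order.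

The answer: a barrier of 83.0 kcal/mol above the separate reactants at B3LYP-D3/TZVP; O9-N7 at 1.99 Å and C2-H9 at 1.31 Å and O9-H9 at 1.13 Å and C2-O9 at 2.12 Å at the transition state. A second calculation, at the more reliable ωB97M-V/def2-TZVP//B3LYP-D3(BJ)/def2-SVP and with each molecule at its lowest located minimum, gives this step a forward barrier of 94.0 kcal/mol.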